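Look at the ring first, as you have it drawn in `O=[C:1]1[O:9][CH2:6][CH:4]=[CH:8][C@H:5]1c1ccco1`. It has six atoms: C1, O9, C6, C4, C8 and C5. C1 carries the carbonyl oxygen and is joined to the ring oxygen O9. C6 is a methylene carbon on O9. C5 bears the furan ring and has C1 as a neighbour on one side and the alkene carbon C8 on the other.

What has to happen to reach `O=[C:1]=[O:9]` and `[CH2:6]=[CH:4]/[CH:8]=[CH:5]/c1ccco1`? C5-C1 breaks and C6-O9 breaks, so the ring opens in two places and carbon dioxide leaves. C5-C8 rises to a double bond, C4-C6 rises to a double bond and O9-C1 rises to a double bond, while C8-C4 drops to a single bond.

The saddle point of this step and the minima on both sides were optimised at B3LYP-D3(BJ)/def2-SVP in the gas phase. Every other level here is a single point on those geometries. That leaves you two open questions. How high is the barrier, and what does the reaction energy come to? And what does another level give for this same saddle point?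

Energies are given in electronic energy at B3LYP-D3(BJ)/def2-SVP in the gas phase, unless something else is named, and a barrier is counted from the reactant at its lowest located minimum. How high is the pass, then? The step has to cross a 36.4 kcal/mol barrier in electronic energy above the reactant at its lowest located minimum at B3LYP-D3(BJ)/def2-SVP in the gas phase. For the two sides of the reaction, you get a reaction energy in electronic energy between the separate, relaxed molecules of the two sides at B3LYP-D3(BJ)/def2-SVP in the gas phase that comes to -8.0 kcal/mol.

Now keep those geometries and change the level. What does PBE0-D3(BJ)/def2-SVP give? On those same geometries you find a 41.4 kcal/mol barrier in electronic energy above the reactant at its lowest located minimum at PBE0-D3(BJ)/def2-SVP//B3LYP-D3(BJ)/def2-SVP in the gas phase. The two sides of the reaction come with a reaction energy in electronic energy between the separate, relaxed molecules of the two sides at PBE0-D3(BJ)/def2-SVP//B3LYP-D3(BJ)/def2-SVP in the gas phase that comes to -1.1 kcal/mol. In electronic energy in the gas phase, the change from B3LYP-D3(BJ)/def2-SVP to PBE0-D3(BJ)/def2-SVP//B3LYP-D3(BJ)/def2-SVP raises the barrier, counted from the reactant at its lowest located minimum, by 5.0 kcal/mol.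

And ωB97X-D/6-311+G(d,p)? Here the calculation arrives at a 41.6 kcal/mol barrier in electronic energy above the reactant at its lowest located minimum at ωB97X-D/6-311+G(d,p)//B3LYP-D3(BJ)/def2-SVP in the gas phase. For the reaction as a whole, you have a reaction energy in electronic energy between the separate, relaxed molecules of the two sides at ωB97X-D/6-311+G(d,p)//B3LYP-D3(BJ)/def2-SVP in the gas phase that comes to -7.5 kcal/mol. In electronic energy in the gas phase, the change from B3LYP-D3(BJ)/def2-SVP to ωB97X-D/6-311+G(d,p)//B3LYP-D3(BJ)/def2-SVP raises the barrier, counted from the reactant at its lowest located minimum, by 5.2 kcal/mol.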